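`CC(=O)[C:7]#[N+:9][S-:3].c1coc([CH:4]=[O:2])n1`

An acetyl group sits on C7 of the nitrile sulfide `CC(=O)[C:7]#[N+:9][S-:3]`, whose chain runs from C7 through N9 to S3, and an oxazole ring sits on C4 of the aldehyde `c1coc([CH:4]=[O:2])n1`, attached at the ring carbon between the ring oxygen and the ring nitrogen. The reaction as drawn is `CC(=O)[C:7]#[N+:9][S-:3].c1coc([CH:4]=[O:2])n1>>CC(=O)[C:7]1=[N:9][S:3][O:2][C@@H:4]1c1ncco1`. The step drawn here, read from left to right, is a 1,3-dipolar cycloaddition of a nitrile sulfide to a carbonyl group. This way round is one of two ways in which these two partners could add; calculation alone does not settle which way such partners take in an experiment.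

On the left, the nitrile sulfide is drawn with a triple bond C7-N9, a positive formal charge on N9 and a negative formal charge on S3. C7 carries no hydrogen; its two neighbours are N9 and the carbonyl carbon of the acetyl group. The aldehyde carbon C4 bears one hydrogen, the oxazole ring and a double bond to O2. On the right stands one neutral molecule, `CC(=O)[C:7]1=[N:9][S:3][O:2][C@@H:4]1c1ncco1`, drawn with no formal charges. Two bonds form: C7-C4 joins the nitrile carbon to the aldehyde carbon, and S3-O2 joins the sulfur to the aldehyde oxygen. No pair of atoms loses its bond altogether. C4-O2 drops to a single bond, and C7-N9 is drawn double in the product. The product has two five-membered rings: the oxazole ring and a new ring of two carbon atoms, one nitrogen, one sulfur and one oxygen. C4 bears four different substituents in the product, hydrogen, O2, C7 and the oxazole ring, and is drawn as a stereocentre of one configuration.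

Each reaction energy is taken between the separate, relaxed molecules of the two sides; one set of geometries, optimised at B3LYP-D3(BJ)/def2-SVP, serves both levels; the energies are electronic, in the gas phase. The reaction energy of this step is -12.6 kcal/mol at B3LYP/def2-SVP, -20.1 kcal/mol at B3LYP-D3(BJ)/def2-SVP, a shift of -7.5 kcal/mol. In this class, with 63 steps counted, the shift has a median of -7.3 kcal/mol, eight of ten from -9.4 kcal/mol to -5.6 kcal/mol; not among those counted, this step lies inside that span. On a further step of the class, take 7.3 kcal/mol off the value at B3LYP/def2-SVP, and the result estimates its reaction energy at B3LYP-D3(BJ)/def2-SVP, usually to within 2.1 kcal/mol, as far as that span reaches from the median; it is the shift's spread that the margin measures: how near either level comes to the true value is another matter. Applied to this step, the rule turns -12.6 kcal/mol into -19.9 kcal/mol (less 7.3 kcal/mol), against -20.1 kcal/mol at B3LYP-D3(BJ)/def2-SVP; the difference, 0.2 kcal/mol, is inside the margin.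

How often such an estimate holds was counted on some computed cases of the class; for further cases it may hold less often.

With the geometries unchanged, a better level, ωB97M-V/def2-TZVP, gives this step a reaction energy of -33.3 kcal/mol.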